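Start with the two molecules as drawn. The first, `Cl[C:8]#[N+:5][O-:1]`, is a three-atom chain: carbon C8 carries a chlorine and is triply bonded to N5, which bears a formal positive charge and holds O1 with its formal negative charge. The second, `CC(=O)[C:4]1=[CH:9]CCCC1`, is a six-membered carbon ring with one double bond, C9-C4. C4 carries an acetyl group and has no hydrogen; C9 carries one hydrogen and sits next to a ring methylene.

In the product `CC(=O)[C@@:4]12CCCC[C@@H:9]1[C:8](Cl)=[N:5][O:1]2` the chain has been laid across that double bond. C8-C9 forms and O1-C4 forms, so oxygen ends up on the carbon that bears the acetyl group and the chlorinated carbon ends up on the carbon with the hydrogen. C8-N5 drops to a double bond, and C9-C4 drops to a single bond and is now shared by two fused rings. At the saddle point the reacting atoms O1, N5, C8, C9 and C4 form a ring of five atoms, and the carbonyl of the acetyl group lies s-cis to the reacting double bond C9-C4.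

All structures along this step, the saddle point and the minima on both sides, were optimised at B3LYP-D3(BJ)/def2-SVP in the gas phase; every other level is an energy evaluation on those structures. How high is the barrier at the level of the optimisation? What does each other level make of it, and of the energy of the ring closure? A word on conventions comes before the energies: unless something else is named, an energy here is an electronic energy at B3LYP-D3(BJ)/def2-SVP in the gas phase, and a barrier is counted from the separated molecules.

For the climb to the saddle point the calculation gives a barrier in electronic energy above the separated molecules at B3LYP-D3(BJ)/def2-SVP in the gas phase that comes to 2.6 kcal/mol. The product side comes with a reaction energy in electronic energy between the separate, relaxed molecules of the two sides at B3LYP-D3(BJ)/def2-SVP in the gas phase that comes to -51.8 kcal/mol.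

How does the dispersion term enter? Here, at B3LYP-D3(BJ)/def2-SVP, in electronic energy, the D3(BJ) dispersion term lowers the barrier, counted from the separated molecules, by 8.9 kcal/mol. With that term left out, the result is a barrier in electronic energy above the separated molecules at B3LYP/def2-SVP//B3LYP-D3(BJ)/def2-SVP in the gas phase that comes to 11.4 kcal/mol, alongside a reaction energy in electronic energy between the separate, relaxed molecules of the two sides at B3LYP/def2-SVP//B3LYP-D3(BJ)/def2-SVP in the gas phase that comes to -43.4 kcal/mol.

Next comes the other level lacking that term. There one finds a barrier in electronic energy above the separated molecules at B3LYP/6-31G(d)//B3LYP-D3(BJ)/def2-SVP in the gas phase that comes to 10.1 kcal/mol, and going from B3LYP-D3(BJ)/def2-SVP to B3LYP/6-31G(d)//B3LYP-D3(BJ)/def2-SVP, in electronic energy in the gas phase, raises the barrier, counted from the separated molecules, by 7.5 kcal/mol.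

Now the triple-zeta level with the dispersion term kept. It yields a barrier in electronic energy above the separated molecules at B3LYP-D3(BJ)/def2-TZVP//B3LYP-D3(BJ)/def2-SVP in the gas phase that comes to 6.2 kcal/mol, and going from B3LYP-D3(BJ)/def2-SVP to B3LYP-D3(BJ)/def2-TZVP//B3LYP-D3(BJ)/def2-SVP, in electronic energy in the gas phase, raises the barrier, counted from the separated molecules, by 3.6 kcal/mol. Its value for the ring closure is a reaction energy in electronic energy between the separate, relaxed molecules of the two sides at B3LYP-D3(BJ)/def2-TZVP//B3LYP-D3(BJ)/def2-SVP in the gas phase that comes to -47.4 kcal/mol.

Two levels remain. For one of them, going from B3LYP-D3(BJ)/def2-SVP to ωB97X-D/6-311+G(d,p)//B3LYP-D3(BJ)/def2-SVP, in electronic energy in the gas phase, raises the barrier, counted from the separated molecules, by 5.2 kcal/mol. For the other, going from B3LYP-D3(BJ)/def2-SVP to ωB97X-D/def2-TZVP//B3LYP-D3(BJ)/def2-SVP, in electronic energy in the gas phase, raises the barrier, counted from the separated molecules, by 8.4 kcal/mol. Outside that comparison, ωB97M-V/def2-TZVP, which benchmarks usually find more accurate, gives this step a reaction energy of -60.2 kcal/mol on the same geometries. ωB97M-V/def2-TZVP also gives this step a barrier of 8.2 kcal/mol, though it may overshoot there.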